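In the reaction `C[C:8](=[O:9])[C@H:3](C1CC1)[Si:4](C)(C)C>>C/[C:8]([O:9][Si:4](C)(C)C)=[CH:3]\C1CC1`, the reactant side shows C3 bearing a trimethylsilyl group through Si4, a cyclopropyl group and one hydrogen, next to the carbonyl carbon C8, which carries a methyl group and the doubly bonded O9. As drawn, from left to right, this step is a 1,3-shift of a silyl group from carbon to oxygen. The reactant `C[C:8](=[O:9])[C@H:3](C1CC1)[Si:4](C)(C)C` is a ketone with silicon on the carbon beside the carbonyl group, and C3 is a stereocentre in it. The product `C/[C:8](=[CH:3]\C1CC1)[O:9][Si:4](C)(C)C` is a silyl enol ether. On the product side the Si4-O9 bond is new and the Si4-C3 bond is gone. The C3-C8 bond rises to a double bond, and the C8-O9 bond drops to a single bond. O9 now links C8 to silicon, and C8 bears the methyl group, O9 and the double bond to C3. C3 bears the cyclopropyl group and one hydrogen, and it is no stereocentre in the product. Across the double bond, the methyl group on C8 and the cyclopropyl group on C3 stand on the same side, with O9 opposite the cyclopropyl group. A reaction energy is the difference between the reactant and the product, each at its lowest located minimum; only the level of the energy changes: the geometries are those of B3LYP-D3(BJ)/def2-SVP; all energies are electronic energies in the gas phase. At M06-2X/def2-TZVP this step's reaction energy is -13.3 kcal/mol; at ωB97M-V/def2-TZVP it is -10.4 kcal/mol: the reaction energy shifts by +2.9 kcal/mol. Within the class, over 203 counted steps, the shift has a median of +2.9 kcal/mol, eight of ten from +2.5 kcal/mol to +3.4 kcal/mol; among those counted, this step lies inside that span. For a further step of this class, its reaction energy at M06-2X/def2-TZVP plus 2.9 kcal/mol stands for the one at ωB97M-V/def2-TZVP; the margin is 0.5 kcal/mol, that span's farthest reach from its median; what the margin covers is the shift's spread among the counted steps, not the error of either level. On this step -13.3 kcal/mol plus 2.9 kcal/mol gives -10.4 kcal/mol, which is the value computed at ωB97M-V/def2-TZVP to the tenth.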